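At the reactant end of the path stand two separate molecules, and the reaction as drawn is `C1CC1/[CH:9]=[S+:8]/[O-:1].FC(F)(F)[C:6]#[CH:7]>>FC(F)(F)[C:6]1=[CH:7][O:1][S:8][C@@H:9]1C1CC1`. On the left, C9 carries a cyclopropyl group and one hydrogen and is double-bonded to S8, and S8 is bonded to O1. S8 bears a positive formal charge and O1 a negative one. In the second molecule, C6 and C7 are joined by a triple bond. C6 carries the trifluoromethyl group, and C7 carries one hydrogen.

As drawn, from left to right, this step is a 1,3-dipolar cycloaddition of a sulfine (a thiocarbonyl oxide) to an alkyne.

Reading across the arrow, two bonds must form. C9-C6 is a new bond, which links the carbon bearing the cyclopropyl group to the carbon bearing the trifluoromethyl group. O1-C7 is a new bond, which links the oxygen to the carbon with the hydrogen on it. C9-S8 drops to a single bond, and C6-C7 is drawn as a double bond on the right. The drawn product has a ring of five atoms: C6, C7, O1, S8 and C9. Its formal charges are gone, and S8 now links O1 and C9.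

What do the atoms look like on the way up? Following them takes two conventions. Unless something else is named, an energy here is an electronic energy at B3LYP-D3(BJ)/def2-SVP in the gas phase, and a barrier is counted from the complex of the two partners. Also, by bond order is meant the Wiberg bond order in the IAO basis, by charge the IAO charge. The pairs to watch are C9 with C6 and O1 with C7. 24% into the stretch of the path in which the bonds change, the electronic energy at B3LYP-D3(BJ)/def2-SVP in the gas phase stands at 12.1 kcal/mol above the complex of the two partners; C9-C6 is 2.54 Å long (bond order 0.13), O1-C7 is 2.18 Å long (0.20).

Where, then, is the top of the climb? The transition state lies at 38% of the stretch of the path in which the bonds change, and judged by how far the bond changes have come, the transition state is early.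

How high is that top? The calculation finds a barrier of 14.3 kcal/mol in electronic energy above the complex of the two partners at B3LYP-D3(BJ)/def2-SVP in the gas phase. Beside it stands a barrier of 21.5 kcal/mol in electronic energy above the complex of the two partners at ωB97M-V/def2-TZVP//B3LYP-D3(BJ)/def2-SVP in the gas phase.

Is the path divided into separate stages, with an intermediate between them? The path runs in one stage.

And the two new bonds, do they change together or one after the other? C9-C6 reaches half of its change at 55% of the stretch of the path in which the bonds change, and O1-C7 reaches half of its change at 51% of that stretch.

What do the same two pairs of atoms look like on the other side of the top? 48% into the stretch of the path in which the bonds change, the electronic energy at B3LYP-D3(BJ)/def2-SVP in the gas phase stands at 12.5 kcal/mol above the complex of the two partners; C9-C6 is 2.29 Å long (bond order 0.39), O1-C7 is 1.87 Å long (0.52). At 48% of that stretch the path is not yet at its end: the energy there lies 76.6 kcal/mol above the minimum at the product end of the path. The step as a whole has a reaction energy of -64.1 kcal/mol in electronic energy between the minima at the two ends of the path at B3LYP-D3(BJ)/def2-SVP in the gas phase. Oxidised sulfur needs a larger basis than def2-SVP. This step's reaction energy is better taken from ωB97M-V/def2-TZVP, which on the same geometries gives -54.9 kcal/mol.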